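The ring of `FC(F)(F)Oc1nncnn1` has six atoms: four nitrogens and two carbons. In the labelled form, `FC(F)(F)O[c:11]1[n:3][n:6][cH:1][n:9][n:5]1`, C11 carries the trifluoromethoxy group through its oxygen and has N3 and N5 as ring neighbours. C1, across the ring from C11, carries a hydrogen and has N6 and N9 as ring neighbours. N3 is bonded to N6, and N5 to N9. The other partner, `[CH:8]#[CH:10]`, has one hydrogen on each of C8 and C10, and a triple bond joins these two carbons. The trifluoromethoxy group thus stands directly on one reacting carbon of the ring, and the other reacting carbon of the ring bears a hydrogen.

The change as drawn is `FC(F)(F)O[c:11]1[n:3][n:6][cH:1][n:9][n:5]1.[CH:8]#[CH:10]>>FC(F)(F)O[C@:11]12[N:3]=[N:6][C@H:1]([N:9]=[N:5]1)[CH:10]=[CH:8]2`.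

As drawn, from left to right, this step is a Diels-Alder reaction of an azine with an alkyne.

Two bonds form, C11-C8 and C1-C10. In the drawn product, C11 holds N3, N5, C8 and its oxygen, and C1 holds N6, N9, C10 and its hydrogen. C8-C10 is drawn there as a double bond, and so are N3-N6 and N5-N9. C11-N3, C11-N5, C1-N6 and C1-N9 are drawn there as single bonds.

The path is followed here through its energy and through the bonds C11-C8 and C1-C10. What follows is electronic energy at B3LYP-D3(BJ)/def2-SVP in the gas phase, with each barrier counted from the complex of the two partners, wherever nothing else is named. By bond order is meant the Wiberg bond order in the IAO basis.

How far apart do C11 and C8, and C1 and C10, stand at the start of the stretch? 3% into the stretch of the path in which the bonds change, the electronic energy at B3LYP-D3(BJ)/def2-SVP in the gas phase stands at 9.2 kcal/mol above the complex of the two partners; C11-C8 is 2.57 Å long (bond order 0.06), C1-C10 is 2.56 Å long (0.06).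

Where does the transition state lie? The transition state is reached at 42% of the stretch of the path in which the bonds change.

How far have the bond changes come at that point? Judged by how far the bond changes have come at the transition state, 31% on average (under 40% early, over 60% late), the transition state is early; the per cent of the stretch says where it lies on the way, which is another measure.

How high does the transition state stand? The calculation gives a barrier of 19.2 kcal/mol above the complex of the two partners, in electronic energy at B3LYP-D3(BJ)/def2-SVP in the gas phase. Beside it stands a barrier of 21.7 kcal/mol above the complex of the two partners, in electronic energy at ωB97M-V/def2-TZVP//B3LYP-D3(BJ)/def2-SVP in the gas phase.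

The path runs in one stage.

What lengths and bond orders do C11-C8 and C1-C10 have beyond the transition state? 49% into the stretch of the path in which the bonds change, the electronic energy at B3LYP-D3(BJ)/def2-SVP in the gas phase stands at 18.3 kcal/mol above the complex of the two partners; C11-C8 is 2.11 Å long (bond order 0.40), C1-C10 is 2.06 Å long (0.44).

At 49% of that stretch the path is not yet at its end: the energy there lies 52.7 kcal/mol above the minimum at the product end of the path. Over the whole path, the calculation arrives at a -34.4 kcal/mol reaction energy between the minima at the two ends of the path, in electronic energy at B3LYP-D3(BJ)/def2-SVP in the gas phase.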